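Two bonds have to form in `N#C[C:5]#[N+:2][N-:4]c1ccccc1.C1COC([C:6]#[N:8])O1>>N#C[c:5]1[n:2][n:4](-c2ccccc2)[c:6](C2OCCO2)[n:8]1`: C5-N8 and N4-C6. The drawing breaks no bond outright: C5-N2 and N8-C6 stand as triple bonds on the left and as ring bonds on the right. The new ring has five atoms, three nitrogens and two carbons. As drawn, from left to right, this step is a 1,3-dipolar cycloaddition of a nitrile imine to a cyano group.

Partner A is `N#C[C:5]#[N+:2][N-:4]c1ccccc1`, which bears N2, N4 and C5, and partner B is `[N:8]#[C:6]C1OCCO1`, which bears C6 and N8. On partner A, N4 carries a phenyl ring and C5 a cyano group; on partner B, C6 carries a dioxolane ring. What has to be known? Do the two new bonds grow in a single event, and how far has each come at the saddle point? Where between reactant and product does that point lie? Which partner gives electrons to the other, and what does it cost to bend each into shape?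

Start with the geometry. The optimised saddle point has lengths of 2.12 Å for C5-N8 and 2.32 Å for N4-C6 at the transition state. It also has a single imaginary frequency of 313i cm-1. How do the two bonds share that motion? Of the stretching of the two forming bonds in the imaginary mode, C5-N8 makes up 75%. For comparison, the bonds finish with C5-N8 at 1.36 Å at the product end of the path and N4-C6 at 1.37 Å.

Lengths need a companion measure. The bond orders are of Wiberg's kind, in the IAO basis and the charges are IAO charges, at B3LYP-D3(BJ)/def2-SVP. In these terms the new contacts have a bond order of 0.26 for C5-N8 at the transition state and a bond order of 0.18 for N4-C6. The drawn triple bonds have a bond order of 1.94 for C5-N2 and a bond order of 2.66 for N8-C6. How far along is each new bond? C5-N8 has made 20% of its change in bond order, and N4-C6 has made 14% of its change in bond order. On average the two forming bonds stand at 17% of their change in bond order, and this is an early transition state. Is there a pause on the way? Along the path the bonds change in one stage, and along the path N4-C6 lags behind C5-N8.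

Now the question of who gives electrons. A comparison of the frontier orbitals across the two partners opens it: the gap from the HOMO of partner A to the LUMO of partner B at B3LYP-D3(BJ)/def2-SVP, 6.4 eV, is larger than the gap from the HOMO of partner B to the LUMO of partner A at B3LYP-D3(BJ)/def2-SVP, 5.6 eV. The transition state itself carries a net charge of -0.01 e on partner A at the transition state and a net charge of 0.01 e on partner B at the transition state.

Energies come next. Unless something else is named, an energy here is an electronic energy at ωB97M-V/def2-TZVP on geometries from B3LYP-D3(BJ)/def2-SVP in the gas phase and a barrier is counted from the complex of the two partners. What does the bending cost each partner? The electronic distortion energy of partner B at B3LYP-D3(BJ)/def2-SVP in the gas phase, 2.4 kcal/mol, is smaller than that of partner A, 13.7 kcal/mol. Between the bent partners the calculation finds an electronic interaction energy of -14.6 kcal/mol between the two distorted partners at the transition state at B3LYP-D3(BJ)/def2-SVP in the gas phase.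

How high is the climb? The step has a 9.4 kcal/mol barrier in electronic energy above the complex of the two partners at ωB97M-V/def2-TZVP//B3LYP-D3(BJ)/def2-SVP in the gas phase. And where does it end? The step closes with a reaction energy that comes to -83.3 kcal/mol in electronic energy between the minima at the two ends of the path at ωB97M-V/def2-TZVP//B3LYP-D3(BJ)/def2-SVP in the gas phase.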